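What sits at the reacting atoms can be read straight off the drawing of the reaction, `C/[C:5](C1OCCO1)=[S+:1]\[O-:8].FC(F)(F)[CH:2]=[CH2:6]>>C[C@@:5]1(C2OCCO2)[S:1][O:8][CH2:6][C@@H:2]1C(F)(F)F`. C5 of the sulfine carries two carbon groups: a methyl group and a dioxolane ring, attached through the ring carbon that stands between the ring's two oxygen atoms. That acetal carbon, which also bears one hydrogen, is a direct neighbour of C5 and takes part in none of the bond changes. C5 is doubly bonded to S1, which carries a formal positive charge and is singly bonded to O8, which carries a formal negative charge. S1 and O8 bear no other group. In the alkene, C2 carries one hydrogen and the trifluoromethyl group, whose three fluorine atoms stand on the carbon next to C2. C6 is a methylene end with two hydrogens and no other substituent.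

As drawn, from left to right, this step is a 1,3-dipolar cycloaddition of a sulfine (a thiocarbonyl oxide) to an alkene.

Two bonds form between the partners. C5-C2 forms between the carbon that bears the methyl group and the dioxolane ring and the carbon that bears the trifluoromethyl group. O8-C6 forms between the oxygen of the sulfine and the methylene end of the alkene. C5-S1 drops to a single bond, and C2-C6 drops to a single bond. S1-O8 is drawn as a single bond on both sides of the reaction, and the formal charges on S1 and O8 are absent from the product. Every atom of the two reactants stays in the product, where the sequence C5, S1, O8, C6, C2 closes into a five-membered ring with S1 and O8 adjacent. The methyl group and the dioxolane ring both stay on C5, and the trifluoromethyl group stays on C2, now directly bonded to C5. As drawn, C5 and C2 are both stereocentres of the product. At the saddle point the reacting atoms form a ring of five atoms, and the transition state is endo.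

Energies are electronic, at B3LYP-D3(BJ)/def2-SVP in the gas phase, counted from the complex of the two partners; how far a bond has come means the share made of its change in Wiberg bond order between the path's two ends. The barrier comes to 19.9 kcal/mol, the reaction energy to -34.3 kcal/mol. The saddle point has C5-C2 at 2.30 Å (bond order 0.35) and O8-C6 at 2.02 Å (bond order 0.41).

39%: so far, on the mean, the two forming bonds have come at the saddle point; over 299 steps of the class, computed alike, the median is 37%, and the middle eight tenths run from 33% to 39%: this step lies at the upper edge of that span, within a point of its end. Cut in two at their median reaction energy, -30.6 kcal/mol, these steps part so: the more downhill half has its saddle points at a median of 36%, the other half at 38%: in this class the bonds have come less far at the saddle points of the more downhill steps; this step is of the more downhill half. Beside two other classes computed alike, from the most downhill on, each with its median reaction energy and the median of how far the bonds have come at its saddle points: 123 steps of the kind a 1,3-dipolar cycloaddition of an azomethine ylide to an alkyne: -67.2 kcal/mol, 21%; this step's own class, 299 steps: -30.6 kcal/mol, 37%; 509 steps of the kind a Cope rearrangement: -2.0 kcal/mol, 49%. On a next step of this step's class allow for 4 points to either side of the class's median: eight of ten or more of its steps lie within that; less far the more downhill that next step is. The def2-SVP basis is too small for the bonds of oxidised sulfur. On the same geometries the more reliable ωB97M-V/def2-TZVP gives this step a barrier of 27.9 kcal/mol and a reaction energy of -28.4 kcal/mol. At ωB97M-V/def2-TZVP the median reaction energy for this step's class would be about -27 kcal/mol in place of -30.6 kcal/mol.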